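`C1CC1[C:6]([CH:9]=[CH2:2])=[CH2:1].O=C1OC(=O)[CH:4]=[CH:7]1`

The ring of atoms in which the bonds change consists, at the saddle point, of six reacting atoms: C1, C6, C9, C2, C7 and C4. They stand labelled in the reaction `C1CC1[C:6]([CH:9]=[CH2:2])=[CH2:1].O=C1OC(=O)[CH:4]=[CH:7]1>>O=C1OC(=O)[C@H:4]2[CH2:1][C:6](C3CC3)=[CH:9][CH2:2][C@@H:7]12`.

The step drawn here, read from left to right, is a Diels-Alder reaction.

Which molecules take part? The diene is a chain of four carbons, C1, C6, C9 and C2, with double bonds at C6-C1 and C2-C9. C1 and C2 are its methylene ends, C6 bears a cyclopropyl group and C9 bears one hydrogen. The dienophile is maleic anhydride, a five-membered ring of C4, C7, two carbonyl carbons and one ring oxygen. Its double bond is C7-C4, and each of these two carbons bears one hydrogen.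

Which bonds change? Two bonds form: C2-C7 and C1-C4. C6-C1 drops to a single bond, C2-C9 drops to a single bond and C7-C4 drops to a single bond. C9-C6 rises to a double bond.

What shape does the transition state have? It is endo: the rest of the dienophile's ring, the ring that carries C7 and C4, points towards the diene's two inner carbons, C9 and C6.

What is new in the product? A six-membered carbon ring now shares C7-C4 with the anhydride ring, and C4 and C7 are stereocentres as drawn.

B3LYP-D3(BJ)/def2-SVP for energies, geometries and harmonic frequencies alike, ideal gases at 298.15 K and 1 atm each; in this class two molecules meet at the saddle point, and barriers count from the separated molecules. Zero-point energy, thermal enthalpy and entropy all change on the way up; the first two changes, and minus the temperature times the third, make the electronic barrier a free energy of activation. In free energy the barrier of this step reads 17.4 kcal/mol, in electronic energy 2.5 kcal/mol: they differ by the correction, +14.9 kcal/mol. At the saddle point the two partners travel and tumble as one body; the free motion that is lost shows in the entropy term, +14.0 kcal/mol by itself. Over 3,917 counted steps of the class: a median correction of +15.0 kcal/mol, +14.2 kcal/mol to +15.8 kcal/mol for four in five; this step's correction lies inside that range. With only the electronic barrier of a further step in hand: add 15.0 kcal/mol, keep 0.8 kcal/mol as margin; at least four of five counted steps lay inside. Checked on this step itself: 17.5 kcal/mol from the rule, 17.4 kcal/mol from the calculation, a distance of 0.1 kcal/mol, inside the margin. On the same geometries the more reliable ωB97M-V/def2-TZVP gives this step an electronic barrier of 10.3 kcal/mol.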